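How far has each bond come when this step reaches its top, and how high is that top?

I start from the drawing: `COC(=O)c1c[nH:7][c:4](=[O:8])cn1.[OH2:5]>>COC(=O)c1c[n:7][c:4]([OH:8])cn1.[OH2:5]`.

As drawn, from left to right, this step is a tautomerisation by a 1,3-proton shift over one relay molecule.

Partner A is `COC(=O)c1c[nH:7][c:4](=[O:8])cn1`, which bears H7, C4, N7 and O8, and partner B is `[OH2:5]`, which bears H5 and O5.

I read the ring now. It has six atoms, two of them nitrogen. N7 and C4 are neighbours, O8 sits on C4, and the ester group stands on the ring carbon opposite C4.

Next I list the bond changes. Two bonds form: H7-O5 and O8-H5. Two break: H7-N7 and O5-H5. O5 is the relay: it takes H7 and gives up H5. C4-O8 drops to a single bond.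

That leaves me with three questions. Does the path pass through an intermediate, or does it run in one stage? How far has each proton travelled at the saddle point? Which partner gives electrons?

I take the path first. Along the path the bonds change in one stage. Along the path H7-O5 and H7-N7 change together, and along the path O8-H5 and O5-H5 change together.

Now I go to the saddle point, the optimised structure with a single imaginary frequency of 796i cm-1. There I find H7-O5 at 1.11 Å and O8-H5 at 1.40 Å and H7-N7 at 1.45 Å and O5-H5 at 1.09 Å at the transition state.

To judge progress I need a yardstick: by bond order is meant the Wiberg bond order in the IAO basis, by charge the IAO charge, at B3LYP-D3(BJ)/ma-def2-SVP (with p functions on hydrogen). I look at the proton on N7 now. H7-N7 stands at 63% of its change in bond order at the transition state, and H7-O5 stands at 64% of its change in bond order. Then I look at the proton on O5. O5-H5 stands at 35% of its change in bond order, and O8-H5 stands at 35% of its change in bond order.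

I compare the two proton moves directly. At the transition state, H7-N7 is further along than O8-H5.

Where does the structure lie between the two ends? The transition state is central, and the four forming and breaking bonds have made 49% of their change in bond order on average at the transition state.

Now for the electrons. Partner B has given up 0.17 e of charge at the transition state, and partner A has taken up 0.17 e of charge at the transition state. I check the frontier orbitals beside that: the gap from the HOMO of partner B to the LUMO of partner A at B3LYP-D3(BJ)/ma-def2-SVP (with p functions on hydrogen), 6.5 eV, is smaller than the gap from the HOMO of partner A to the LUMO of partner B at B3LYP-D3(BJ)/ma-def2-SVP (with p functions on hydrogen), 8.3 eV.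

Only the energies remain. The level is ωB97M-V/def2-TZVP//B3LYP-D3(BJ)/ma-def2-SVP (with p functions on hydrogen) in a conductor-like polarizable continuum model of water and the energies are given in electronic energy, unless something else is named; a barrier is counted from the separated molecules; the geometries were optimised in that medium too.

For the height of the top, the calculation gives a 10.8 kcal/mol barrier above the separated molecules, in electronic energy at ωB97M-V/def2-TZVP//B3LYP-D3(BJ)/ma-def2-SVP (with p functions on hydrogen) in a conductor-like polarizable continuum model of water.

Where does the step end? I close with a reaction energy between the separate, relaxed molecules of the two sides, in electronic energy at ωB97M-V/def2-TZVP//B3LYP-D3(BJ)/ma-def2-SVP (with p functions on hydrogen) in a conductor-like polarizable continuum model of water that comes to 4.3 kcal/mol.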